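How high is the barrier of `F[C:4]Cl.c1ccc([SiH3:7])cc1>>F[C@@H:4](Cl)[SiH2:7]c1ccccc1`, and how far does that number differ from one level of theory to the next?

Two bonds have to be made and one broken: C4-Si7 forms, C4-H7 forms, and Si7-H7 breaks. In `F[C:4]Cl`, C4 carries only fluorine and chlorine. In `[SiH3:7]c1ccccc1`, Si7 carries a benzene ring and three hydrogens, H7 among them. In `F[C@@H:4](Cl)[SiH2:7]c1ccccc1`, C4 holds fluorine, chlorine, the former H7 and Si7, and Si7 keeps its ring and two hydrogens.

As drawn, from left to right, this step is an insertion of a singlet carbene into the Si-H bond of a hydrosilane.

The saddle point and the minima on both sides were optimised at B3LYP-D3(BJ)/def2-SVP in the gas phase, and every other level here is a single point on those geometries. What barrier does the geometry's own level give for this passage of H7 from Si7 to C4? What do the other levels give for the same saddle point? And how large is each shift?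

Unless something else is named, an energy here is an electronic energy at B3LYP-D3(BJ)/def2-SVP in the gas phase and a barrier is counted from the complex of the two partners. The calculation assigns the step a barrier that comes to 8.0 kcal/mol in electronic energy above the complex of the two partners at B3LYP-D3(BJ)/def2-SVP in the gas phase. Of the single points, the first gives a barrier that comes to 9.0 kcal/mol in electronic energy above the complex of the two partners at M06-2X/6-311+G(d,p)//B3LYP-D3(BJ)/def2-SVP in the gas phase. Next comes a barrier that comes to 9.2 kcal/mol in electronic energy above the complex of the two partners at ωB97X-D/def2-SVP//B3LYP-D3(BJ)/def2-SVP in the gas phase. The last single point yields a barrier that comes to 8.1 kcal/mol in electronic energy above the complex of the two partners at ωB97X-D/def2-TZVP//B3LYP-D3(BJ)/def2-SVP in the gas phase.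

And the two ends of the path? For the step as drawn, the computed path has a reaction energy that comes to -65.6 kcal/mol in electronic energy between the minima at the two ends of the path at B3LYP-D3(BJ)/def2-SVP in the gas phase. The first single point returns a reaction energy that comes to -67.6 kcal/mol in electronic energy between the minima at the two ends of the path at M06-2X/6-311+G(d,p)//B3LYP-D3(BJ)/def2-SVP in the gas phase. The next one gives a reaction energy that comes to -67.9 kcal/mol in electronic energy between the minima at the two ends of the path at ωB97X-D/def2-SVP//B3LYP-D3(BJ)/def2-SVP in the gas phase. The last one yields a reaction energy that comes to -66.3 kcal/mol in electronic energy between the minima at the two ends of the path at ωB97X-D/def2-TZVP//B3LYP-D3(BJ)/def2-SVP in the gas phase.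

Which way does the barrier shift against the geometry's own level, and by how much? The saddle point is the same throughout, and only the level differs. With B3LYP-D3(BJ)/def2-SVP as the reference, ωB97X-D/def2-SVP//B3LYP-D3(BJ)/def2-SVP gives a barrier, counted from the complex of the two partners, that is 1.2 kcal/mol higher, in electronic energy in the gas phase. Then, for the last single point, with B3LYP-D3(BJ)/def2-SVP as the reference, ωB97X-D/def2-TZVP//B3LYP-D3(BJ)/def2-SVP moves the barrier, counted from the complex of the two partners, by no more than 0.1 kcal/mol, in electronic energy in the gas phase: the two values count as about the same.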